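`O=[S:5]1(=O)[CH2:9][CH:1]=[C:7](Cl)[C@H:2]1c1ccccc1>>O=[S:5]=O.Cl/[C:7]([CH:1]=[CH2:9])=[CH:2]/c1ccccc1`

`O=[S:5]1(=O)[CH2:9][CH:1]=[C:7](F)[C@H:2]1c1ccccc1>>O=[S:5]=O.F/[C:7]([CH:1]=[CH2:9])=[CH:2]/c1ccccc1`

Taken from left to right as drawn, the one reaction is a cheletropic loss of sulfur dioxide from a 3-sulfolene to a diene and so is the other.

The chloro member and the fluoro member have the same skeleton on the left-hand side: a five-membered ring whose sulfur carries two oxygens, with a phenyl group on one ring carbon. In the ring, S5 is bonded to the methylene carbon C9 and to C2, the carbon that holds the phenyl group, and a double bond joins C1 and C7. Each right-hand side holds two separate molecules: sulfur dioxide, made of S5 and its two oxygens, and an open-chain diene with the carbon chain C9, C1, C7, C2 and the phenyl group on C2. Two bonds break, the same two in both members: C9-S5 and C2-S5. The ring is gone. C9-C1 rises to a double bond, C7-C2 rises to a double bond, and C1-C7 drops to a single bond. The one changed group is the halogen on C7: chlorine in the chloro member, fluorine in the fluoro member. On the left-hand side it stands on C7, an atom whose bonds change, at one end of the ring double bond and next to C2. On the right-hand side it is still on C7, now the diene carbon double-bonded to C2 and single-bonded to C1.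

Lower means further towards the negative; at 1.0 kcal/mol or less apart, two reaction energies are too close to call; neither the kind of energy nor the level changes: each number is an electronic reaction energy at B3LYP-D3(BJ)/def2-SVP; structures are not part of the comparison: reactants and products are the gas-phase ones in both media; a reaction energy is, for both members, the difference between the separate, relaxed molecules of the two sides, left-hand side subtracted from right-hand side.

In the gas phase the reaction energy of the chloro member is 6.1 kcal/mol and that of the fluoro member 3.9 kcal/mol: a difference of 2.2 kcal/mol, and the fluoro member lies lower.

The chloro member's reaction energy in a conductor-like polarizable continuum model of acetonitrile amounts to 9.2 kcal/mol, the fluoro member's to 7.0 kcal/mol; the difference comes to 2.2 kcal/mol, and the lower value belongs to the fluoro member.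

The difference, the fluoro member's reaction energy less the chloro member's, is what a formal exchange would cost or give: the fluoro member's reaction forwards together with the chloro member's backwards.

The shifts from the gas phase to the conductor-like model of acetonitrile are +3.1 kcal/mol (the chloro member) and +3.1 kcal/mol (the fluoro member); the difference is -2.2 kcal/mol both times: unchanged to the tenth.

From 285 reactions of this class 365 pairs were formed and counted: the median sizes are 3.2 kcal/mol for the shift of a reaction energy and 0.5 kcal/mol for the change of a difference; in eight pairs out of ten the change stays at 0.9 kcal/mol or less; for the 269 pairs that can be ranked in the gas phase, the ranking in the conductor-like model of acetonitrile is the same in 258, reversed in none and too close to call in 11; that count includes this pair.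

In the case of one more pair from this class, the difference in the conductor-like model of acetonitrile can be put equal to the one in the gas phase, a rule that is off by 0.9 kcal/mol or less eight times out of ten; in 258 of the 269 ranked pairs the lower member stays the same; one reaction energy alone shifts by 3.2 kcal/mol in the median, at least double the 0.5 kcal/mol of a difference; whether the continuum model is right in itself, these counts do not say.

In this pair the difference is the same to the tenth at both settings, within the rule's 0.9 kcal/mol; the fluoro member stays the lower member, in the gas phase and in the conductor-like model of acetonitrile.

How often such an estimate holds was counted on some computed cases of the class; for further cases it may hold less often.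

B3LYP-D3(BJ)/def2-SVP puts the gas-phase reaction energies too low: on the same geometries ωB97M-V/def2-TZVP gives +15.2 kcal/mol for the chloro member and +13.2 kcal/mol for the fluoro member.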